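I start at the reactant end of the path. Every bond still stands as drawn on the left: `C[C:9](C)=[N+:7]=[N-:8].C/[CH:6]=[CH:3]\C1OCCO1>>C[C:9]1(C)[N:7]=[N:8][C@H:6](C)[C@@H:3]1C1OCCO1`. As drawn, from left to right, this step is a 1,3-dipolar cycloaddition of a diazo compound to an alkene.

I read the left partner first. C9 carries two methyl groups. C9 is double-bonded to N7, and N7 is double-bonded to N8. N7 holds a formal plus charge and N8 a formal minus charge.

Now the right partner. C3 and C6 share a double bond. C6 carries a methyl group. C3 carries a five-membered ring with two oxygen atoms. The drawing gives no atom of that ring a label.

Then the right-hand side. I walk round the new ring: C9, N7, N8, C6, C3. That makes five atoms. Two bonds form. C9-C3 is one new bond. N8-C6 is the other new bond. C9-N7 drops to a single bond. C3-C6 drops to a single bond. The two nitrogens end up sharing a double bond, and the drawn product carries no formal charges. I commit to this reading of the structures and move on.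

Energies and bond orders enter now, so I fix my terms. Unless something else is named, an energy here is an electronic energy at B3LYP-D3(BJ)/def2-SVP in the gas phase and a barrier is counted from the complex of the two partners. Bond orders are Wiberg bond orders in the IAO basis and charges are IAO charges.

I put my eye on two pairs of atoms: C9 with C3, and N8 with C6. Once 24% of the stretch of the path in which the bonds change lies behind, the electronic energy at B3LYP-D3(BJ)/def2-SVP in the gas phase has come to 11.8 kcal/mol above the complex of the two partners; C9-C3 measures 2.51 Å (bond order 0.14), N8-C6 measures 2.41 Å (0.14).

Several things are open for me. I take them one at a time.

Where on the path does the transition state lie? 41% of the stretch of the path in which the bonds change lies before the transition state.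

How high is that saddle point? The calculation finds a barrier of 14.6 kcal/mol at B3LYP-D3(BJ)/def2-SVP in the gas phase, in electronic energy, above the complex of the two partners. Right next to it stands a barrier of 16.1 kcal/mol at ωB97M-V/def2-TZVP//B3LYP-D3(BJ)/def2-SVP in the gas phase, in electronic energy, above the complex of the two partners.

How far have the forming bonds come at that point? The two forming bonds have made 32% of their change in bond order at the transition state, on average: by that measure (under 40% early, over 60% late) it is early; where it lies on the way, in per cent of the stretch, is another measure.

Which of C9-C3 and N8-C6 has come further there? C9-C3 and N8-C6 are about equally far along at the transition state.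

Past the saddle point I go back to the same atoms, C9 with C3 and N8 with C6. Once 98% of the stretch of the path in which the bonds change lies behind, the electronic energy at B3LYP-D3(BJ)/def2-SVP in the gas phase has come to 21.7 kcal/mol below the complex of the two partners; C9-C3 measures 1.67 Å (bond order 0.91), N8-C6 measures 1.61 Å (0.90). At 98% of that stretch the path is not yet at its end: the energy there lies 9.6 kcal/mol above the minimum at the product end of the path. The step as a whole comes with a -31.3 kcal/mol reaction energy at B3LYP-D3(BJ)/def2-SVP in the gas phase, in electronic energy, between the minima at the two ends of the path.

Do C9-C3 and N8-C6 change one after the other, or as a pair? Along the path C9-C3 and N8-C6 change together. B3LYP-D3(BJ)/def2-SVP puts this step's reaction energy too high: on the same geometries ωB97M-V/def2-TZVP gives -40.4 kcal/mol.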